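`CC[n:9]1[n:6][c:3](-c2cccc(C(F)(F)F)c2)[o:2][c:5]1=O`

Notes to self, starting from the groups. N9 carries an ethyl group, C3 carries a phenyl ring with a trifluoromethyl group meta to the point of attachment, and C5 carries an exocyclic carbonyl oxygen. Inside the ring, N9 is bonded to N6 and C5, O2 is bonded to C3 and C5, and N6 is joined to C3 by the one ring double bond of the drawing. The whole step as drawn: `CC[n:9]1[n:6][c:3](-c2cccc(C(F)(F)F)c2)[o:2][c:5]1=O>>CC[N-:9][N+:6]#[C:3]c1cccc(C(F)(F)F)c1.O=[C:5]=[O:2]`. The step drawn here, read from left to right, is a loss of carbon dioxide from a 1,3,4-oxadiazol-2(3H)-one to a nitrile imine.

The reactant is a single molecule built on a five-membered ring of two nitrogens, two carbons and one oxygen, and its drawing has no formal charges. Two ring bonds break: C3-O2 and N9-C5. Cutting both leaves two fragments, one made of C5, O2 and the carbonyl oxygen, the other made of N9, N6 and C3 with their groups. In the small fragment, C5-O2 rises to a double bond, and C5 now bears two doubly bonded oxygens: that is `O=C=O`. The large fragment is `CC[N-:9][N+:6]#[C:3]c1cccc(C(F)(F)F)c1`, an open chain in which C3-N6 is drawn as a triple bond, N6 bears a formal positive charge and N9 a formal negative charge.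

The two barriers are taken from the reactant at its lowest located minimum; one level serves throughout, B3LYP-D3(BJ)/def2-SVP in the gas phase, for geometries and harmonic frequencies too; in this class one molecule passes through the saddle point. To the electronic barrier is added the change in zero-point energy, the energy that a molecule's vibrations keep even at absolute zero. This step has an electronic barrier of 55.4 kcal/mol; with zero-point energy it stands at 52.3 kcal/mol: a correction of -3.1 kcal/mol. 92 steps counted for the class: a median correction of -3.3 kcal/mol, four in five between -3.6 kcal/mol and -3.0 kcal/mol; this step's correction lies inside that range. Taking 3.3 kcal/mol off the electronic barrier of each of these steps gave the one with zero-point energy to within 0.3 kcal/mol in at least four cases in five: the margin to keep. Here: 52.1 kcal/mol with the median correction, 52.3 kcal/mol by the calculation: 0.2 kcal/mol apart, inside the margin.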